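`C[C:3]#[C:6]C.C1COC([S:4][OH:9])O1`

Two bonds have to be made, C3-H9 and C6-S4, and one has to be broken, O9-H9, on the way across `C[C:3]#[C:6]C.C1COC([S:4][OH:9])O1>>C/[CH:3]=[C:6](\C)[S@:4](C1OCCO1)=[O:9]`.

Which atoms carry these changes? The two partners are the alkyne `C[C:3]#[C:6]C` and the sulfenic acid `[OH:9][S:4]C1OCCO1`. O9-H9 breaks and C3-H9 forms, so H9 passes from O9 to C3. C6-S4 forms as well, and S4 keeps O9. S4-O9 goes from single to double, and C3-C6 is drawn triple on the left and double on the right. Each of these two carbons keeps its methyl group, and the five-membered ring with its two oxygens stands unchanged on both sides.

The step drawn here, read from left to right, is a syn addition of a sulfenic acid to an alkyne over five centres, giving the vinyl sulfoxide.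

On which geometries do the energies rest? The saddle point and the minima on both sides were optimised at B3LYP-D3(BJ)/def2-SVP, in gas phase, and each other level named here is a single point on those geometries. Two questions are open. How high is the saddle point at each level, and how far do the numbers differ from one level to the next?

The geometry's own level comes to the question of height. Unless something else is named, barriers are counted from the separated molecules and given in electronic energy, in the gas phase, at B3LYP-D3(BJ)/def2-SVP. The calculation gives an 11.6 kcal/mol barrier at B3LYP-D3(BJ)/def2-SVP in the gas phase, in electronic energy, above the separated molecules. For the step as a whole, this same treatment has a -23.6 kcal/mol reaction energy at B3LYP-D3(BJ)/def2-SVP in the gas phase, in electronic energy, between the separate, relaxed molecules of the two sides.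

What does a single point at B3LYP-D3(BJ)/6-31G(d) make of the same structures? It yields an 11.3 kcal/mol barrier at B3LYP-D3(BJ)/6-31G(d)//B3LYP-D3(BJ)/def2-SVP in the gas phase, in electronic energy, above the separated molecules. The step as a whole stands at a -27.7 kcal/mol reaction energy at B3LYP-D3(BJ)/6-31G(d)//B3LYP-D3(BJ)/def2-SVP in the gas phase, in electronic energy, between the separate, relaxed molecules of the two sides. Set beside the geometry's own level, from B3LYP-D3(BJ)/def2-SVP to B3LYP-D3(BJ)/6-31G(d)//B3LYP-D3(BJ)/def2-SVP the barrier, counted from the separated molecules, moves by 0.3 kcal/mol: the two values count as about the same; both barriers are in electronic energy in the gas phase.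

What does M06-2X/6-31G(d) give for the saddle point, once more on the same geometries? On those geometries it yields a 17.9 kcal/mol barrier at M06-2X/6-31G(d)//B3LYP-D3(BJ)/def2-SVP in the gas phase, in electronic energy, above the separated molecules. For the two ends of the step it has a -22.4 kcal/mol reaction energy at M06-2X/6-31G(d)//B3LYP-D3(BJ)/def2-SVP in the gas phase, in electronic energy, between the separate, relaxed molecules of the two sides. Set beside the geometry's own level again, from B3LYP-D3(BJ)/def2-SVP to M06-2X/6-31G(d)//B3LYP-D3(BJ)/def2-SVP the barrier, counted from the separated molecules, rises by 6.3 kcal/mol; both barriers are in electronic energy in the gas phase.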